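Start with what the forecaster could see, and what it could not. It had the drawn structures, the list of bonds that change, and the kind of calculation that was asked for. It had no computed number at all. You are in the same position for a moment, so look at the reactant `CC#[C:4][CH2:8][N:7](O)[CH:6]=O`. The methylene carbon C8 is joined to the alkyne carbon C4 and to N7. The nitrogen bears a hydroxyl group and the formyl carbon C6. The products are `O[N:7]=[CH2:8]` and `CC#[C:4][CH:6]=O`. What has to happen? C6-C4 forms, C8-C4 breaks, N7-C6 breaks, and C8-N7 rises to a double bond. The formyl group moves from nitrogen to the alkyne carbon, and the molecule falls into two pieces.

How did the forecaster get from there to a barrier? The forecaster pictured a tight ring of four reacting atoms with nothing to assist the exchange. It reasoned that orbital overlap in such a ring would be poor, so the step should be costly. The forecaster thought that the alkyne and the carbonyl group would help only slightly. Its guessed barrier should therefore lie above what ordinary pericyclic steps need.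

And the geometry? The forecaster assumed that bond making and bond breaking would balance, so the transition state should sit midway. It expected both partial carbon-carbon bonds to be strongly stretched. The forecaster reasoned that the breaking one would be the longer of the two, since the carbonyl carbon should make the tighter partial bond to the alkyne.

Now to the calculation, and lengths come before anything else. The new bond ends up as C6-C4 at 1.45 Å at the product end of the path. At the saddle point the optimised structure has C6-C4 at 1.68 Å at the transition state. On this distance, the forecast of 2.05 Å for C6-C4 is 0.37 Å longer than the calculated value. The bond that is given up starts as C8-C4 at 1.46 Å at the reactant end of the path, and you then find C8-C4 at 1.77 Å at the transition state. The forecast of 2.12 Å for C8-C4 is 0.35 Å longer than the calculated value. The third bond of the ring goes from N7-C6 at 1.37 Å at the reactant end of the path to N7-C6 at 1.87 Å at the transition state.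

How high is the climb? A convention is needed before any energy: unless something else is named, an energy here is an electronic energy at ωB97M-V/def2-TZVP on geometries from B3LYP-D3(BJ)/def2-SVP in the gas phase, and a barrier is counted from the minimum at the reactant end of the path. The calculation gives a barrier of 84.1 kcal/mol in electronic energy above the minimum at the reactant end of the path at ωB97M-V/def2-TZVP//B3LYP-D3(BJ)/def2-SVP in the gas phase. Set against that number, the blind forecast of 58.0 kcal/mol for the barrier in electronic energy above the minimum at the reactant end of the path at ωB97M-V/def2-TZVP//B3LYP-D3(BJ)/def2-SVP in the gas phase lies 26.1 kcal/mol under the calculated value.

Where on the way does the saddle point stand? You need a measure for that, and here the bond orders are of Wiberg's kind, in the IAO basis and the charges are IAO charges, at B3LYP-D3(BJ)/def2-SVP. Bond by bond, C6-C4 has covered 62% of the way to its product bond order at the transition state, C8-C4 has covered 44% of the way to its product bond order, and N7-C6 has covered 60% of the way to its product bond order. Over the set, the three forming and breaking bonds have made 55% of their change in bond order on average. As to the position, the blind forecast that the transition state would be central holds: the transition state is central.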